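Read the reaction as drawn for what sits on and around its reacting atoms: `C=C[CH:9]=[C:3]=O.CCO[CH:7]=[CH2:5]>>C=C[C@@H:9]1[C:3](=O)[C@@H:7](OCC)[CH2:5]1`

As drawn, from left to right, this step is a [2+2] cycloaddition of a ketene with an alkene to a cyclobutanone.

On the left stands `C=C[CH:9]=[C:3]=O`. Its ketene carbon is C3, double-bonded to an oxygen on one side and to C9 on the other. C9 carries one hydrogen and a vinyl group, so a second carbon-carbon double bond stands right next to this reacting atom. The partner is the ether `[CH2:5]=[CH:7]OCC`, whose double bond joins C7 and C5. C7 carries one hydrogen and an ethoxy group, bonded to it through the oxygen. C5 is a plain methylene end with two hydrogens and no substituent.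

The two molecules are linked at both ends. C9-C5 forms, joining the vinyl-bearing carbon of the ketene to the methylene end of the ether. C3-C7 forms, joining the ketene carbon to the ethoxy-bearing carbon. In the same step, C9-C3 drops to a single bond and C7-C5 drops to a single bond. The carbon-oxygen double bond on C3, the vinyl group on C9 and the ethoxy group on C7 are drawn unchanged on both sides of the arrow.

What is new in the product is a four-membered carbon ring, running C9, C3, C7, C5 and back to C9. C3 is now a ring ketone carbon, standing between the carbon with the vinyl group and the carbon with the ethoxy group, and those two substituents sit across the ring from each other. C9 and C7 each keep their hydrogen and are drawn as stereocentres, while C5 is a ring methylene.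

In this class two molecules meet at the saddle point; level, geometries and harmonic frequencies: B3LYP-D3(BJ)/def2-SVP; ideal gases, 298.15 K, 1 atm each; barriers count from the separated molecules. A Gibbs free energy of activation adds to the electronic barrier the changes in zero-point energy, thermal enthalpy and, times minus the temperature, entropy. 21.1 kcal/mol in electronic energy, 36.0 kcal/mol in free energy: a correction of +14.9 kcal/mol. Two molecules become one unit at the saddle point, so free motion turns into vibration: the entropy term alone comes to +14.2 kcal/mol. 86 reactions counted for the class: a median correction of +14.1 kcal/mol, four in five between +12.9 kcal/mol and +14.9 kcal/mol; here it lies at the upper end of that range. Adding 14.1 kcal/mol to the electronic barrier of each of these reactions gave the one in free energy to within 1.2 kcal/mol in at least four cases in five: the margin to keep. Here: 35.2 kcal/mol by the sum, 36.0 kcal/mol by the calculation: 0.8 kcal/mol apart, inside the margin.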